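Begin at the reactant end of the path, before any bond has started to change. The step as drawn is `C/[N:8]=[CH:4]/[C:3](C(F)F)=[N+:1]=[N-:6]>>C[n:8]1[cH:4][c:3](C(F)F)[n:1][n:6]1`. As drawn, from left to right, this step is a ring closure of an alpha-diazoimine to a 1,2,3-triazole.

What do you have in front of you on the left of the arrow? One open-chain molecule, and no partner comes in from outside. Walk along its backbone with me. You meet five atoms in a row: N8, C4, C3, N1 and N6. N8 is the imine nitrogen, and it carries a methyl group. A double bond joins it to C4, the imine carbon, which carries one hydrogen. A single bond joins C4 to C3. C3 is the diazo carbon, and besides C4 it carries a difluoromethyl group. From C3 the diazo group runs on through N1, which has the formal positive charge, to the terminal nitrogen N6, which has the formal negative charge. Neither N1 nor N6 carries a substituent.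

Now look to the right of the arrow. What has become of the two ends of that row? They have met. N8 and N6 are bonded, so the row has closed into a five-membered ring of three nitrogens and two carbons, and the formal charges are gone.

Which bond is new? N8-N6 forms, and it is the one new bond of the step. Does anything break? Nothing does: each link of the backbone is still there on the right. Draw the ring with alternating single and double bonds, and you can read off three more changes. N8-C4 drops to a single bond. C4-C3 rises to a double bond, and C3-N1 drops to a single bond.

And the groups on the reacting atoms? Each stays where it stood on the left. N8, one partner of the new bond, keeps its methyl group. C4 keeps its hydrogen, and C3 keeps its difluoromethyl group. N6, the other partner of the new bond, bears no group on either side of the arrow, and the same goes for its neighbour N1.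

How far a bond has come means the share that it has made of its change in Wiberg bond order between the path's two ends; energies are electronic, at B3LYP-D3(BJ)/def2-SVP, in the gas phase, counted from the minimum at the reactant end of the path. 6.3 kcal/mol up to the saddle point, -24.0 kcal/mol from end to end of the path. At the saddle point N8-N6 measures 2.32 Å (bond order 0.29). The 54 steps of its class, computed alike, have a median of 20% for how far the forming bond has come at the saddle point, and eight of ten lie between 16% and 23%; here it is 19%: this step lies inside that span. Halved at the median of their reaction energies, -22.4 kcal/mol, these steps show a median of 19% at the saddle points of the more downhill half and of 21% in the other half: in this class the bonds have come less far at the saddle points of the more downhill steps; this step is of the more downhill half. Its class beside two others computed alike, in the order of their median reaction energies; each gives that median and the median of how far the bonds have come at the saddle points: a 1,3-dipolar cycloaddition of a nitrile oxide to an alkene, 1,461 steps: -34.6 kcal/mol, 26%; this step's class, 54 steps: -22.4 kcal/mol, 20%; a cheletropic loss of carbon monoxide from a cyclic ketone to a diene, 333 steps: +28.4 kcal/mol, 58%. At the more reliable ωB97M-V/def2-TZVP the median reaction energy for the 1,3-dipolar cycloaddition of a nitrile oxide to an alkene would be about -45 kcal/mol in place of -34.6 kcal/mol.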